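Look at what you have on the board. In the diene `Cl[C:7]([CH:4]=[CH2:1])=[CH2:6]` a chlorine sits on C7, and C7 is bonded to C6 and to C4. The two ends of the diene, C1 and C6, are methylene carbons: C6 is bonded directly to the chlorine-bearing C7, and C1 is joined to it through C4. In the partner `COC(=O)[C:8](Cl)=[CH2:9]` a chlorine and the ester group share C8, and its neighbour C9 is a plain methylene end.

What can these two molecules do? Each end of the diene must find one carbon of the partner, and there are two ways to pair them. On the para paths, C1-C8 and C6-C9 form, and the two chlorine-bearing carbons end up across the new ring from each other, as in `COC(=O)[C@:8]1(Cl)[CH2:1][CH:4]=[C:7](Cl)[CH2:6][CH2:9]1` from the endo para path. On the meta paths, C1-C9 and C6-C8 form, and C6 stands between the two chlorine-bearing carbons, as in `COC(=O)[C@:8]1(Cl)[CH2:9][CH2:1][CH:4]=[C:7](Cl)[CH2:6]1` from the endo meta path. Whatever the pairing, C1-C4, C7-C6 and C8-C9 drop to single bonds, and C4-C7 rises to a double bond. Each pairing can go by an endo or an exo path. That gives four paths, and in each transition state the reacting atoms form a ring of six atoms.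

Three questions are open. How far have the two new bonds come at each transition state? How high is each barrier? And does the pairing or the endo and exo name separate the paths?

You need a yardstick for how far a bond has come: by bond order is meant the Wiberg bond order in the IAO basis, at B3LYP-D3(BJ)/def2-SVP. For the energies, the level is ωB97M-V/def2-TZVP//B3LYP-D3(BJ)/def2-SVP in the gas phase and the energies are given in electronic energy, unless something else is named; a barrier is counted from the separated molecules.

Start with the endo meta path. The optimised structure has 2.07 Å for C1-C9 and 2.48 Å for C6-C8 at the transition state of the endo meta path, and the two forming bonds have made 35% of their change in bond order on average. The calculation gives this path a barrier of 17.5 kcal/mol in electronic energy above the separated molecules at ωB97M-V/def2-TZVP//B3LYP-D3(BJ)/def2-SVP in the gas phase on the endo meta path.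

Now cross to the exo para path. The forming bonds stand at 2.60 Å for C1-C8 and 2.03 Å for C6-C9 at the transition state of the exo para path, and the two forming bonds have made 34% of their change in bond order on average. This path has a barrier of 17.6 kcal/mol in electronic energy above the separated molecules at ωB97M-V/def2-TZVP//B3LYP-D3(BJ)/def2-SVP in the gas phase on the exo para path.

Keep the pairing and change the name, and you are on the endo para path. Here the geometry shows 2.62 Å for C1-C8 and 2.02 Å for C6-C9 at the transition state of the endo para path, and the two forming bonds have made 34% of their change in bond order on average. The computed value for this path is a barrier of 16.9 kcal/mol in electronic energy above the separated molecules at ωB97M-V/def2-TZVP//B3LYP-D3(BJ)/def2-SVP in the gas phase on the endo para path.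

That leaves the exo meta path. Its forming bonds stand at 2.07 Å for C1-C9 and 2.49 Å for C6-C8 at the transition state of the exo meta path, and the two forming bonds have made 35% of their change in bond order on average. This path comes to a barrier of 18.4 kcal/mol in electronic energy above the separated molecules at ωB97M-V/def2-TZVP//B3LYP-D3(BJ)/def2-SVP in the gas phase on the exo meta path.

Now set the four side by side. Across the paths you have a range of 1.5 kcal/mol between the lowest and the highest value of the barrier in electronic energy above the separated molecules at ωB97M-V/def2-TZVP//B3LYP-D3(BJ)/def2-SVP in the gas phase in the series. What about the two endo paths? The endo para path and the endo meta path lie too close to name a winner. The barrier in electronic energy above the separated molecules at ωB97M-V/def2-TZVP//B3LYP-D3(BJ)/def2-SVP in the gas phase of the endo meta path and that of the endo para path lie 0.6 kcal/mol apart, which counts as about the same. And the two para paths? The barrier in electronic energy above the separated molecules at ωB97M-V/def2-TZVP//B3LYP-D3(BJ)/def2-SVP in the gas phase of the exo para path and that of the endo para path lie 0.7 kcal/mol apart, which counts as about the same. Take a pair that differs in both pairing and name: going from the endo para path to the exo meta path raises the barrier in electronic energy above the separated molecules at ωB97M-V/def2-TZVP//B3LYP-D3(BJ)/def2-SVP in the gas phase by 1.5 kcal/mol, from 16.9 kcal/mol to 18.4 kcal/mol.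

What sets the transition states apart? Ask which new bond has come further. On the para side, at the transition state of the endo para path, C1-C8 is less advanced than C6-C9, and at the transition state of the exo para path, C1-C8 is less advanced than C6-C9. On the meta side, at the transition state of the exo meta path, C1-C9 is further along than C6-C8, and at the transition state of the endo meta path, C6-C8 is less advanced than C1-C9.

How evenly do the two bonds form? In rising order of the synchronicity at the transition state: the endo para path, 0.57, and the exo para path, 0.60, about the same; the endo meta path, 0.69, and the exo meta path, 0.71, about the same. And where on the way to the products do these saddle points stand? In the calculation, the transition state is early in all four paths.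

One last look, at the products. In rising order of the reaction energy in electronic energy between the separate, relaxed molecules of the two sides at ωB97M-V/def2-TZVP//B3LYP-D3(BJ)/def2-SVP in the gas phase: the endo para path, -50.7 kcal/mol, and the endo meta path, -50.3 kcal/mol, and the exo para path, -50.0 kcal/mol, and the exo meta path, -49.8 kcal/mol, about the same.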